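Student: how do I tell, from the drawing alone, how high the barrier of this acyl shift is and which of the two bonds to the acyl carbon has changed further at the saddle point?

Here is the problem as it is set. The reaction is `NC(=O)[C:6](=O)[CH:2]1[CH2:5][CH2:9]1>>NC(=O)[C:6](=O)[CH2:5][CH:2]=[CH2:9]`, one molecule on each side. What is the barrier, and which of C5-C6 and C2-C6 is further along at the transition state? As to convention, energies are given in electronic energy at B3LYP-D3/TZVP in the gas phase, unless something else is named, and a barrier is counted from the reactant as the data set optimised it on its own. The saddle point and the energies, at B3LYP-D3/TZVP, come from the RGD1 data set, which assigned the saddle point to this reaction with a trained classifier and reports no path followed from it at a DFT level; ours, on the data set's geometries, are the bond orders and charges, at B3LYP-D3(BJ)/def2-SVP.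

Now the solution, beginning with the drawn structures. In the reactant, C2, C5 and C9 make up a three-membered ring, and C2 carries the ketone carbon C6, which in turn carries the amide group. In the product, C6 is bonded to C5, and C2 and C9 are the two carbons of a terminal alkene. So C5-C6 forms, C2-C6 breaks, C5-C9 breaks, and C2-C9 rises to a double bond. The four reacting atoms C6, C2, C9 and C5 form a ring of four atoms at the saddle point.

The questions to decide are how tightly C6 is bound to its two neighbours there and what the rearrangement costs. The forecaster reasoned that a shift of this kind has no easy orbital arrangement. It reasoned that C6 would be pulled away from C2 well before it is bound to C5. The forecaster pictured the three ring carbons as something like an allyl fragment, with the ring bond largely broken and an acyl carbon only weakly attached to either C2 or C5. Both bonds to C6 were therefore expected to be long, the forming one the longer. The forecaster thought that the two neighbouring carbonyl groups and the allylic delocalisation would ease the cost somewhat, but that opening a ring while cleaving a carbon-carbon single bond should remain expensive.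

Take the geometry next. The calculation gives C5-C6 at 1.55 Å and C2-C6 at 1.58 Å and C5-C9 at 2.11 Å at the transition state. On the forming bond: the forecast of 2.26 Å for C5-C6 is 0.71 Å longer than the calculated value. On the breaking bond to the acyl carbon: the forecast of 2.12 Å for C2-C6 is 0.54 Å longer than the calculated value. On the ring bond beside it: C2-C6 at the transition state, 1.58 Å, is shorter than C5-C9, 2.11 Å.

How much of its change each bond has made is a question for the bond orders; the charges are IAO charges and the bond orders are of Wiberg's kind, in the IAO basis, at B3LYP-D3(BJ)/def2-SVP on the data set's geometries. For the two bonds to C6 the calculation finds a bond order of 0.83 for C5-C6 at the transition state and a bond order of 0.77 for C2-C6. On how far each has come: C5-C6 has made 85% of its change in bond order, and C2-C6 has made 28% of its change in bond order. For the ring bond, C5-C9 has made 60% of its change in bond order. On the two bonds to C6: at the transition state, C5-C6 is further along than C2-C6. The forecaster's guess that C6 would leave C2 well before it is bound to C5 did not hold.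

Now the energy. For this rearrangement the calculation gives a barrier in electronic energy at B3LYP-D3/TZVP in the gas phase (above the reactant as the data set optimised it on its own) that comes to 70.9 kcal/mol. On the height of the barrier: the blind forecast of 52.0 kcal/mol for the barrier in electronic energy at B3LYP-D3/TZVP in the gas phase (above the reactant as the data set optimised it on its own) lies 18.9 kcal/mol under the calculated value. Between the two sides the calculation finds a reaction energy in electronic energy at B3LYP-D3/TZVP in the gas phase (between the molecules of the two sides, each as the data set optimised it on its own) that comes to -3.0 kcal/mol. For the way back it gives a 73.9 kcal/mol reverse barrier in electronic energy at B3LYP-D3/TZVP in the gas phase (above the product as the data set optimised it on its own).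

Answer: a barrier of 70.9 kcal/mol in electronic energy at B3LYP-D3/TZVP in the gas phase (above the reactant as the data set optimised it on its own); C5-C6 further along than C2-C6 at the transition state.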